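`C[Si](C)(C)[C:9]([CH2:3][SiH:2](C)C)=[O:8]`

Si2-O8 has to be made and Si2-C3 has to be broken in `C[Si](C)(C)[C:9]([CH2:3][SiH:2](C)C)=[O:8]>>C[Si](C)(C)[C:9](=[CH2:3])[O:8][SiH:2](C)C`. As drawn, from left to right, this step is a 1,3-shift of a silyl group from carbon to oxygen.

The reactant, `C[SiH:2](C)[CH2:3][C:9](=[O:8])[Si](C)(C)C`, is an open chain: a silicon atom, C3, C9 and a second silicon atom stand in a row, and O8 sits on C9 as a carbonyl oxygen. C9 is the carbonyl carbon. It carries three partners: O8 by a double bond, C3 by a single bond, and a trimethylsilyl group by a single carbon-silicon bond. That silicon has no label, and its three methyl groups and its bond to C9 appear on both sides of the arrow. C3 is a methylene carbon with two hydrogens, placed between C9 and Si2. Si2 is the silicon that changes partners. It carries one hydrogen and two methyl groups, and these three stay on it. Its fourth bond is the one at stake: in the reactant it goes to C3, in the product to O8. Si2 and O8, the two ends of the bond to be made, are separated in the reactant by C3 and C9.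

In the product, `[CH2:3]=[C:9]([O:8][SiH:2](C)C)[Si](C)(C)C`, Si2-O8 is the new bond, and O8 links C9 to Si2. C3-C9 rises to a double bond and C9-O8 drops to a single bond. C3 now ends the chain as a terminal methylene, and C9 bears C3, O8 and the trimethylsilyl group.

Gas phase, electronic energies, barriers from the reactant at its lowest located minimum; the geometries come from B3LYP-D3(BJ)/def2-SVP. This step's barrier reads 33.0 kcal/mol at B3LYP-D3(BJ)/def2-SVP and 31.5 kcal/mol at B3LYP-D3(BJ)/def2-TZVP, a move by -1.5 kcal/mol. Its class, 83 steps computed alike, has a median of -1.6 kcal/mol for that change, with eight of ten from -2.1 kcal/mol to -1.2 kcal/mol: this step lies inside that span. In eight of ten or more of these steps the class's median, added to the barrier at B3LYP-D3(BJ)/def2-SVP, gave the barrier at B3LYP-D3(BJ)/def2-TZVP to within 0.5 kcal/mol: on a next step of the class computed alike allow for that much. This step's own sum, 31.4 kcal/mol, misses its barrier at B3LYP-D3(BJ)/def2-TZVP by 0.1 kcal/mol: within the allowance; with nothing added the two barriers lie 1.5 kcal/mol apart; this step is one of the 83 steps counted.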